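Drawing to start from: `Cc1cc(-c2c(F)c(F)c(F)c(F)c2F)c[n:7][c:5]1[N:1]=[N+:2]=[N-:4]>>Cc1cc(-c2c(F)c(F)c(F)c(F)c2F)c[n:7]2[c:5]1[n:1][n:2][n:4]2`.

The forecaster reasoned that N7 would use its in-plane lone pair to attack N4 while the azide chain bent out of line. The step drawn here, read from left to right, is an azide-tetrazole ring closure.

What the drawing itself gives: N7 and C5 are neighbours in the ring, N1 stands on C5, and N1, N2 and N4 make up the azide chain. One new bond is drawn: N7-N4 forms. The product drawing has a five-membered ring fused to a six-membered ring. A methyl group stands on the ring carbon next to C5, and a pentafluorophenyl group stands on the ring carbon beta to N7.

Then the substituents, which the forecaster placed at the edge of the event. The forecaster thought the methyl group would add little to the electronic barrier. The forecaster judged the pentafluorophenyl group to be a strong inductive sink that would make N7 less nucleophilic. That should put the barrier above the one for the bare parent without substituents. The forecaster also expected the lowest reactant minimum to have the azide turned away from N7, and it reasoned that a small conformational cost would be folded into the barrier. The forecaster guessed a value for the barrier on those lines.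

For the saddle point, the forecaster pictured the azide clearly bent with the ring still open. The forecaster guessed a length for N7-N4 from cyclizations of this type. The forecaster judged such a structure to be a central transition state.

Now to the calculation. The saddle point has a single imaginary frequency of 260i cm-1. For the energies, the level is ωB97M-V/def2-TZVP//B3LYP-D3(BJ)/def2-SVP in the gas phase, the energies are given in electronic energy and a barrier is counted from the reactant at its lowest located minimum, unless something else is named. The climb comes out as a 19.9 kcal/mol barrier in electronic energy above the reactant at its lowest located minimum at ωB97M-V/def2-TZVP//B3LYP-D3(BJ)/def2-SVP in the gas phase. The blind forecast of 22.0 kcal/mol for the barrier in electronic energy above the reactant at its lowest located minimum at ωB97M-V/def2-TZVP//B3LYP-D3(BJ)/def2-SVP in the gas phase lies 2.1 kcal/mol over the calculated value. Over the whole step the calculation arrives at a reaction energy that comes to -4.2 kcal/mol in electronic energy between the reactant and the product, each at its lowest located minimum at ωB97M-V/def2-TZVP//B3LYP-D3(BJ)/def2-SVP in the gas phase.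

Back to the geometry of the saddle point: the optimised structure has N7-N4 at 1.98 Å at the transition state. The forecast of 2.05 Å for N7-N4 is 0.07 Å longer than the calculated value and counts as a hit. The closed ring has N7-N4 at 1.36 Å at the product end of the path.

Next, the electrons. By bond order is meant the Wiberg bond order in the IAO basis, by charge the IAO charge, at B3LYP-D3(BJ)/def2-SVP. The ring nitrogen carries a charge of -0.31 e on N7 at the reactant end of the path, then a charge of -0.17 e on N7 at the transition state. The azide terminus carries a charge of -0.12 e on N4 at the reactant end of the path, then a charge of -0.06 e on N4 at the transition state. At the transition state the calculation has N7-N4 with a bond order of 0.45, C5-N1 with a bond order of 1.19 and N2-N4 with a bond order of 2.10. N7-N4 has made 37% of its change in bond order. Along the path the bonds change in one stage. The blind forecast that the transition state would be central does not hold: the transition state is early.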